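Start with which groups sit on the reacting atoms in `COc1cccc([N:6]=[N+:1]=[N-:2])c1.C[C:4]#[C:3]Br>>COc1cccc(-[n:6]2[n:1][n:2][c:3](Br)[c:4]2C)c1`. The step drawn here, read from left to right, is a 1,3-dipolar cycloaddition of an azide to an alkyne. The azide is a chain of three nitrogens on a benzene ring. N6 is bonded directly to a ring carbon, N1 is the middle nitrogen with the formal positive charge, and N2 is the bare end of the chain with the formal negative charge. The benzene ring also carries a methoxy group, meta to the azide. The partner is a small alkyne with one group at each end of its triple bond: C4 carries a methyl group and C3 carries a bromine atom. Neither alkyne carbon bears a hydrogen. Two bonds form in this step, and each links one end of the azide chain to one alkyne carbon. N6-C4 forms between the nitrogen that carries the benzene ring and the carbon that carries the methyl group. N2-C3 forms between the bare end nitrogen and the carbon that carries the bromine atom. What is new in the product is a five-membered triazole ring made of N6, N1, N2, C3 and C4, with no formal charges on its nitrogens. In that ring, N6 bears the benzene ring, C4 bears the methyl group and C3 bears the bromine atom. Both barriers count from the separated molecules, at B3LYP-D3(BJ)/def2-SVP in the gas phase, with geometries and harmonic frequencies of that level; in this class two molecules meet at the saddle point. The energy that vibrations keep at absolute zero, the zero-point energy, differs between starting point and saddle point: that difference is added to the electronic barrier. This step's barrier: 16.1 kcal/mol in electronic energy, 16.7 kcal/mol with zero-point energy; the correction is +0.6 kcal/mol. Counted over 177 of the class's steps, the correction has a median of +0.7 kcal/mol; the middle four fifths reach from +0.5 kcal/mol to +0.9 kcal/mol; the step told here lies inside that range. A margin of 0.2 kcal/mol around the electronic barrier plus 0.7 kcal/mol took in at least four in five of these steps: keep it for a further step. Checked on this step itself: 16.8 kcal/mol from the rule, 16.7 kcal/mol from the calculation, a distance of 0.1 kcal/mol, inside the margin.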